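Which bonds change when this amine meets formamide, and how much does the barrier of such a step depend on the kind of calculation?

Begin with the groups on the reacting atoms of this step, `C=[CH:3][NH:7]C.N[CH:4]=[O:5]>>C=[CH:3][O:5][C@H:4](N)[NH:7]C`. Steps of two public data sets, computed anew, with the same pattern of forming, breaking and order-changing bonds between the same elements make up its class.

Take the amine, `C=[CH:3][NH:7]C`, slowly. Its nitrogen, N7, bears a methyl group, one hydrogen and the vinyl group, and it is joined to that vinyl group through C3. C3 bears one hydrogen and is double-bonded to a methylene end. The partner, `N[CH:4]=[O:5]`, is formamide. Its carbon, C4, bears one hydrogen and an amino group and is double-bonded to the oxygen O5. Neither molecule holds a ring as drawn.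

Now compare the two sides of the arrow, one bond at a time. N7-C4 forms, which joins the nitrogen of the amine to the carbon of formamide. C3-O5 forms, which joins the vinyl carbon to the oxygen of formamide. N7-C3 breaks, so the vinyl group passes from N7 to O5. C4-O5 drops to a single bond. That makes two bonds that form, one that breaks and one that changes its order, all in the same step. At the saddle point the reacting atoms N7, C4, O5 and C3 form a ring of four atoms. The methyl group on N7, the amino group on C4 and the double bond from C3 to the methylene end stay as drawn.

In the product, `C=[CH:3][O:5][C@H:4](N)[NH:7]C`, C4 now bears four different groups: a hydrogen, the amino group, N7 and O5. O5 now bears the vinyl group.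

Counted from the separated molecules: electronic energies, gas phase, geometries from B3LYP-D3(BJ)/def2-SVP throughout. This step's barrier is 60.8 kcal/mol at M06-2X/def2-TZVP and 60.2 kcal/mol at ωB97M-V/def2-TZVP: it moves by -0.6 kcal/mol. Among the 121 steps of its class computed alike the median move is -1.0 kcal/mol; between -2.4 kcal/mol and -0.1 kcal/mol lie eight of ten: this step lies inside that span. In eight of ten or more of these steps the class's median, added to the barrier at M06-2X/def2-TZVP, gave the barrier at ωB97M-V/def2-TZVP to within 1.4 kcal/mol: on a next step of the class computed alike allow for that much. For this step too the sum came within the allowance: 59.8 kcal/mol, 0.4 kcal/mol from its barrier at ωB97M-V/def2-TZVP; taken as it is, the barrier at M06-2X/def2-TZVP misses that at ωB97M-V/def2-TZVP by 0.6 kcal/mol; this step is one of the 121 steps counted.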